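Note to self: start at the reactant end of the path, with every bond as drawn. The step, with labels on the reacting atoms, is `CC(=O)N(C)C[CH2:1][C:4](=O)[N:2]=[N+:9]=[N-:3]>>CC(=O)N(C)C[CH2:1][N:2]=[C:4]=O.[N:9]#[N:3]`. The step drawn here, read from left to right, is a Curtius rearrangement.

Read the left side from the far end of the chain. An acetyl group sits on a nitrogen that also carries a methyl group, and from that nitrogen a two-carbon chain runs on. The second carbon of that chain is C1, a methylene carbon. C1 is bonded to C4, the carbonyl carbon, and C4 carries its oxygen and N2. N2 opens the azide group, a row of three nitrogens: N2, then the central N9 with its formal plus charge, then the terminal N3 with its formal minus charge.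

The right side holds two molecules. One keeps the amide chain, which now ends in C1 bonded to N2, with N2 double-bonded to C4 and C4 double-bonded to its oxygen. The other is N9 and N3 alone, triple-bonded to each other as dinitrogen, with the formal charges gone.

Now count neighbours. On the left, N2 has C4 and N9; on the right, it has C4 and C1. On the left, C4 has C1, its oxygen and N2; on the right, it has only its oxygen and N2. The list of changes reads straight off that: C1-N2 forms, C1-C4 breaks, N2-N9 breaks. C4-N2 rises to a double bond, and N9-N3 rises to a triple bond. The acetyl group and the methyl group stay out of the list.

What is open: how high is the climb, where on the path does the transition state lie, and do these bonds change together or one after the other?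

Energies are given in electronic energy at B3LYP-D3(BJ)/def2-SVP in the gas phase, unless something else is named, and a barrier is counted from the minimum at the reactant end of the path. Charges are IAO charges and bond orders are Wiberg bond orders in the IAO basis.

Go straight to the top of the climb and look at the three bonds that C1 and N2 share out between them: the new contact, the old carbon-carbon bond, and the bond from N2 into the azide group. 25% into the stretch of the path in which the bonds change, the electronic energy at B3LYP-D3(BJ)/def2-SVP in the gas phase stands at 35.1 kcal/mol above the minimum at the reactant end of the path; C1-N2 is 2.17 Å long (bond order 0.16), C1-C4 is 1.58 Å long (0.79), N2-N9 is 1.82 Å long (0.46). This saddle point carries a barrier in electronic energy above the minimum at the reactant end of the path at B3LYP-D3(BJ)/def2-SVP in the gas phase that comes to 35.1 kcal/mol. Beside it stands a barrier in electronic energy above the minimum at the reactant end of the path at ωB97M-V/def2-TZVP//B3LYP-D3(BJ)/def2-SVP in the gas phase that comes to 27.2 kcal/mol.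

And its place along the bond changes? The transition state comes at 25% of the stretch of the path in which the bonds change. Judged by how far the bond changes have come, the transition state is early.

Compare the three bonds at this same saddle point. At the transition state, N2-N9 is further along than C1-N2. At the transition state, N2-N9 is further along than C1-C4.

Over the whole path, then, together or one after the other? Along the path the bonds change in one stage. Along the path C1-N2 lags behind N2-N9, and along the path N2-N9 changes before C1-C4.

Next look at the other side of the stretch, at the same three bonds. 99% into the stretch of the path in which the bonds change, the electronic energy at B3LYP-D3(BJ)/def2-SVP in the gas phase stands at 24.9 kcal/mol below the minimum at the reactant end of the path; C1-N2 is 1.51 Å long (bond order 0.89), C1-C4 is 2.12 Å long (0.06), N2-N9 is 2.77 Å long (0.01). The point at 99% of that stretch is not the path's end: its energy stands 22.7 kcal/mol above the minimum at the product end of the path. The calculation gives a reaction energy of -47.6 kcal/mol in electronic energy between the minima at the two ends of the path at B3LYP-D3(BJ)/def2-SVP in the gas phase. B3LYP-D3(BJ)/def2-SVP puts this step's reaction energy too high: on the same geometries ωB97M-V/def2-TZVP gives -55.2 kcal/mol.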